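`c1c[n:7][c:1]([N:3]=[N+:4]=[N-:2])cn1>>c1c[n:7]2[n:2][n:4][n:3][c:1]2cn1`

`FC(F)(F)Oc1c[n:7][c:1]([N:3]=[N+:4]=[N-:2])cn1>>FC(F)(F)Oc1c[n:7]2[n:2][n:4][n:3][c:1]2cn1`

Taken from left to right as drawn, each of the two reactions is an azide-tetrazole ring closure.

Same in both, the hydrogen member and the trifluoromethoxy member: one molecule on the left-hand side, one on the right-hand side. Left: a six-membered ring of four carbons and two nitrogens, the nitrogens opposite each other. Ring carbon C1 carries an azide chain: N3 on C1, then N4, then N2 at the free end. N7 is the ring nitrogen bonded to C1.

Right: the same six-membered ring, now sharing C1 and N7 with a new five-membered ring of C1, N3, N4, N2 and N7. The one bond the right-hand side has and the left-hand side has not is N7-N2, and it closes that ring. No bond is gone as drawn. C1-N3 gains double-bond character. The formal plus on N4 and the formal minus on N2 are gone.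

One group is changed: a hydrogen atom in the hydrogen member, the trifluoromethoxy group, attached through its oxygen, in the trifluoromethoxy member. On each side it sits on the unlabelled ring carbon opposite C1. That carbon is bonded to the other ring nitrogen and to a ring carbon that carries N7 as its neighbour. So the group is on no atom whose bonds change and next to none: further off.

The structures of reactants and products were optimised once, at B3LYP-D3(BJ)/def2-SVP, and both levels use them; right-hand side less left-hand side, taken between the reactant and the product, each at its lowest located minimum: that is either member's reaction energy; lower means more negative or less positive, and a lower member is named only where the two differ by more than 1.0 kcal/mol; the four reaction energies are electronic energies, computed for the gas phase.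

At B3LYP-D3(BJ)/def2-SVP, 2.9 kcal/mol is computed as the reaction energy of the hydrogen member, 6.0 kcal/mol as that of the trifluoromethoxy member; the difference comes to 3.1 kcal/mol, and the lower value belongs to the hydrogen member.

The reaction energies at B3LYP-D3(BJ)/def2-TZVP are 2.7 kcal/mol (the hydrogen member) and 5.8 kcal/mol (the trifluoromethoxy member): a difference of 3.1 kcal/mol, and the hydrogen member lies lower.

The difference, the trifluoromethoxy member's reaction energy less the hydrogen member's, is itself a reaction energy: that of a formal exchange, the trifluoromethoxy member's reaction run forwards and the hydrogen member's run backwards.

Putting B3LYP-D3(BJ)/def2-TZVP in place of B3LYP-D3(BJ)/def2-SVP shifts the hydrogen member's reaction energy by -0.2 kcal/mol and the trifluoromethoxy member's by -0.2 kcal/mol; the difference is +3.1 kcal/mol both times: unchanged to the tenth.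

In this class, where 447 pairs of 391 reactions are counted, the median sizes are 0.1 kcal/mol for the shift of a reaction energy and 0.1 kcal/mol for the change of a difference; in eight pairs out of ten the change stays at 0.3 kcal/mol or less; for the 162 pairs that can be ranked at B3LYP-D3(BJ)/def2-SVP, the ranking at B3LYP-D3(BJ)/def2-TZVP is the same in 153, reversed in none and too close to call in 9; the pairs counted for the class include this pair.

For a pair of the class that was not counted, estimate the difference at B3LYP-D3(BJ)/def2-TZVP by the one at B3LYP-D3(BJ)/def2-SVP; eight times out of ten the two lie within 0.3 kcal/mol; of the 162 ranked pairs the ranking survives in 153; in this class one reaction energy alone shifts no more than a difference changes: 0.1 kcal/mol against 0.1 kcal/mol in the median; what is measured is the change of level, not the error of either level.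

In this pair the difference is the same to the tenth at both settings, within the rule's 0.3 kcal/mol; the hydrogen member stays the lower member, at B3LYP-D3(BJ)/def2-SVP and at B3LYP-D3(BJ)/def2-TZVP.

How often such an estimate holds was counted on some computed cases of the class; for further cases it may hold less often.

On the same geometries the more reliable ωB97M-V/def2-TZVP gives reaction energies of -3.0 kcal/mol for the hydrogen member and +0.2 kcal/mol for the trifluoromethoxy member. In electronic energy the step for the hydrogen member is therefore downhill, not uphill.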